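For the step `COC(=O)[c:3]1[n:5][n:6][n:2](C(OC)OC)[n:9]1>>COC(=O)[C:3]#[N+:9][N-:2]C(OC)OC.[N:5]#[N:6]`, what changes in the drawing, and where does this step stand within its class?

As drawn, from left to right, this step is a loss of dinitrogen from a 2-substituted tetrazole to a nitrile imine.

C3-N5 and N2-N6 are the two bonds that break. The reactant `COC(=O)[c:3]1[n:5][n:6][n:2](C(OC)OC)[n:9]1` is a five-membered ring of one carbon and four nitrogens, with no formal charges as drawn. Its ring atoms run C3, N5, N6, N2, N9 and back to C3, with N5 and N6 as the neighbouring pair that leaves the ring and N9 as the ring atom between C3 and N2. C3 bears the ester group, a carbonyl carbon with a methoxy oxygen on it. N2 bears the dimethoxymethyl group, a carbon with one hydrogen and two methoxy oxygens. The product side holds no new bond between atoms that were apart in the reactant. One product, `COC(=O)[C:3]#[N+:9][N-:2]C(OC)OC`, is an open chain in which C3 is triply bonded to N9, which carries a formal positive charge, and N9 is bonded to N2, which carries a formal negative charge. C3 and N2 each have three neighbours in the reactant and two in this chain. The other product, `[N:5]#[N:6]`, is dinitrogen, with N5 and N6 joined by a triple bond.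

The energies are electronic, in the gas phase; reaction energies are differences between the separate, relaxed molecules of the two sides; both levels are run on one set of geometries, from B3LYP-D3(BJ)/def2-SVP.

For this step the calculation gives a reaction energy of 16.2 kcal/mol at B3LYP/def2-SVP and of 19.8 kcal/mol at B3LYP-D3(BJ)/def2-SVP; that is a shift of +3.6 kcal/mol.

Within the class, over 274 counted steps, the shift has its median at +3.6 kcal/mol; +2.9 kcal/mol to +4.3 kcal/mol holds eight of ten; this step, one of those counted, lies inside that span.

On a further step of the class, the estimate of the reaction energy at B3LYP-D3(BJ)/def2-SVP is the value at B3LYP/def2-SVP plus 3.6 kcal/mol, give or take 0.7 kcal/mol, that span's farthest reach from its median; it is the shift's spread that the margin measures: how near either level comes to the true value is another matter.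

On this step 16.2 kcal/mol plus 3.6 kcal/mol gives 19.8 kcal/mol, which is the value computed at B3LYP-D3(BJ)/def2-SVP to the tenth.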